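I look first at the groups on the reacting atoms in `C[c:1]1nc[cH:2][n:5][n:4]1.C[C:8]#[C:3]Br>>C[c:1]1nc[cH:2][c:8](C)[c:3]1Br.[N:5]#[N:4]`. C1 carries a methyl group and sits between N4 and another ring nitrogen. C2 carries a hydrogen and sits between N5 and a ring carbon. In the alkyne `C[C:8]#[C:3]Br`, C8 carries a methyl group and C3 carries the bromine. The molecule `C[c:1]1nc[cH:2][n:5][n:4]1` is a six-membered ring with three nitrogens. N4 and N5 are neighbours in it.

I commit to the bookkeeping. Two bonds form: C1-C3 and C2-C8. Two bonds break: C1-N4 and N5-C2. The pair N4 and N5 leaves as `N#N`. The ring left behind is `Cc1ccnc(C)c1Br`.

The step drawn here, read from left to right, is a Diels-Alder reaction of a triazine or pyridazine with an alkyne in which dinitrogen leaves in the same kinetic step. From the saddle point the path followed at this level leads down to the aromatic ring and N2 and passes the bicyclic adduct's geometry without stopping at a minimum.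

Now, how high is the climb? The forecaster reasoned that the three ring nitrogens would let this ring react with a simple alkyne at all. The methyl group on C1 should nudge the barrier upward. The methyl group on C8 should help. The bromine should tolerate the partial positive character expected at C3. The forecaster judged alkynes to be poorer partners than strained or electron-rich alkenes. The saddle point should also pay for the ring's lost aromatic stabilisation.

And where does the step end? The forecaster reasoned that a pyridine ring and the dinitrogen triple bond would be the gain. It reasoned that an alkyne triple bond and two carbon-nitrogen bonds would be the price. The forecaster concluded that the gain should far outweigh that price.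

I need a scale before I go on. The level is ωB97M-V/def2-TZVP//B3LYP-D3(BJ)/def2-SVP in the gas phase and the energies are given in electronic energy, unless something else is named; a barrier is counted from the separated molecules. For this saddle point the calculation gives a 25.8 kcal/mol barrier in electronic energy above the separated molecules at ωB97M-V/def2-TZVP//B3LYP-D3(BJ)/def2-SVP in the gas phase. The blind forecast of 27.0 kcal/mol for the barrier in electronic energy above the separated molecules at ωB97M-V/def2-TZVP//B3LYP-D3(BJ)/def2-SVP in the gas phase was 1.2 kcal/mol too high, which counts as a hit.

I keep the geometries and change the level. The barrier in electronic energy above the separated molecules in the gas phase, always with the saddle point and the minima on both sides as optimised at B3LYP-D3(BJ)/def2-SVP, comes to 21.7 kcal/mol at B3LYP-D3(BJ)/def2-SVP, 20.6 kcal/mol at B3LYP-D3(BJ)/6-31G(d), 26.7 kcal/mol at M06-2X/def2-TZVP, 29.1 kcal/mol at ωB97X-D/def2-TZVP and 25.8 kcal/mol at ωB97M-V/def2-TZVP. Now I take each against the geometry's own level, beginning with the same functional. In electronic energy in the gas phase, the change from B3LYP-D3(BJ)/def2-SVP to B3LYP-D3(BJ)/6-31G(d)//B3LYP-D3(BJ)/def2-SVP lowers the barrier, counted from the separated molecules, by 1.1 kcal/mol. Next I change the functional. In electronic energy in the gas phase, the change from B3LYP-D3(BJ)/def2-SVP to M06-2X/def2-TZVP//B3LYP-D3(BJ)/def2-SVP raises the barrier, counted from the separated molecules, by 5.0 kcal/mol. One more functional remains. In electronic energy in the gas phase, the change from B3LYP-D3(BJ)/def2-SVP to ωB97X-D/def2-TZVP//B3LYP-D3(BJ)/def2-SVP raises the barrier, counted from the separated molecules, by 7.4 kcal/mol.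

Continuum media come last, two models for each of two solvents. Going from the gas phase to a conductor-like polarizable continuum model of acetonitrile at B3LYP-D3(BJ)/def2-SVP, in electronic energy, moves the barrier, counted from the separated molecules, by 0.5 kcal/mol, which counts as about the same. I stay with that solvent for the second model. Going from the gas phase to the SMD (solvation model based on density) continuum model of acetonitrile at B3LYP-D3(BJ)/def2-SVP, in electronic energy, raises the barrier, counted from the separated molecules, by 1.6 kcal/mol. Then I switch solvent. Going from the gas phase to a conductor-like polarizable continuum model of toluene at B3LYP-D3(BJ)/def2-SVP, in electronic energy, moves the barrier, counted from the separated molecules, by 0.4 kcal/mol, which counts as about the same. The last model remains. Going from the gas phase to the SMD (solvation model based on density) continuum model of toluene at B3LYP-D3(BJ)/def2-SVP, in electronic energy, raises the barrier, counted from the separated molecules, by 2.2 kcal/mol.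

Now I follow the step to its end. The path shows a reaction energy of -97.4 kcal/mol in electronic energy between the minima at the two ends of the path at B3LYP-D3(BJ)/def2-SVP in the gas phase. It also shows a reaction energy of -101.3 kcal/mol in electronic energy between the minima at the two ends of the path at ωB97M-V/def2-TZVP//B3LYP-D3(BJ)/def2-SVP in the gas phase. The separate molecules give a reaction energy of -104.7 kcal/mol in electronic energy between the separate, relaxed molecules of the two sides at ωB97M-V/def2-TZVP//B3LYP-D3(BJ)/def2-SVP in the gas phase. On the reaction energy: the blind forecast of -68.0 kcal/mol for the reaction energy in electronic energy between the separate, relaxed molecules of the two sides at ωB97M-V/def2-TZVP//B3LYP-D3(BJ)/def2-SVP in the gas phase was 36.7 kcal/mol too high.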